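As drawn in `c12c(OC)[c:8]c(OC[CH:2]=[CH2:5])cc1OC[C@@H]1[C@H]2Oc2c3c(OC(C)(C=C3)C)ccc21>>[C@H]12[C@H](c3c(c4C=CC(C)(Oc4cc3)C)O1)COc1cc3OC[C@@H:2]([CH2:5])[c:8]3c(OC)c12`, C8 bears the radical centre and stands between the ring carbon carrying the methoxy group and the ring carbon carrying the allyloxy oxygen. C2 is the internal carbon of the allyl group: it carries the methylene next to that oxygen, and its double-bond partner C5 is a terminal methylene. In kind, the step is a five-membered ring closure by an aryl radical onto an allyl group. The new bond is C2-C8, and C5-C2 drops to a single bond, which leaves the radical on C5.

The forecaster reasoned that an aryl radical in an in-plane orbital should be very reactive. It reasoned that a strong carbon-carbon sigma bond gained at the expense of an alkene pi bond should make the step strongly exothermic. A low barrier and an early transition state would be expected, with a small torsional cost for reaching the reactive geometry. The forecaster reasoned that the forming bond should remain long, and it thought that the five-membered ring should compress it somewhat compared with intermolecular additions.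

The computed geometry shows C2-C8 measuring 2.27 Å in the transition state. The guess of 2.27 Å for C2-C8 came out right to the printed digit. The former double bond appears as C5-C2 at 1.32 Å in the path's first minimum, C5-C2 at 1.35 Å in the transition state and C5-C2 at 1.48 Å at the path's end. Beside it stands C2-C8 at 1.51 Å at the path's product end.

Next comes the height of the step. The neural network potential OrbMol v2 yielded the energies and coordinates. Numbers mean gas-phase electronic energy, measured from the path's first minimum. In the calculation this step has a barrier of 2.9 kcal/mol. The blind guess of 5.5 kcal/mol for the barrier proved 2.6 kcal/mol too high. For the overall balance, the calculation shows a -33.3 kcal/mol reaction energy from start to end of the path. The path was traced from one initial conformer. The potential approximates ωB97M-V in def2-TZVPD.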